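Question: for the cycloaddition `C[C:7]1=[CH:9]C[CH:1]=[CH:5]1.COC(=O)[CH:8]=[CH2:6]>>COC(=O)[C@@H:8]1[C@@H:1]2C[C@@H:9]([C:7](C)=[CH:5]2)[CH2:6]1`, how far does the computed barrier differ from one level of theory to another when every level is applied to the same optimised structures?

Answer. Start with the groups on the reacting atoms. In the diene `C[C:7]1=[CH:9]C[CH:1]=[CH:5]1` a five-membered carbon ring holds the four atoms C9, C7, C5 and C1. C7 bears a methyl group. C9 and C1 are the ends of the diene, each carries one hydrogen, and both are joined to the ring's methylene carbon. In the alkene `COC(=O)[CH:8]=[CH2:6]` the methyl ester group stands on C8, while C6 is a plain methylene end.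

Read next which bonds must change. C9-C6 forms and C1-C8 forms, so the methylene end of the alkene is joined to the diene end next to the methyl-bearing C7, and the ester-bearing C8 to the other diene end. C9-C7 drops to a single bond, C5-C1 drops to a single bond and C6-C8 drops to a single bond, while C7-C5 rises to a double bond. The product `COC(=O)[C@H:8]1[CH2:6][C@H:9]2C[C@@H:1]1[CH:5]=[C:7]2C` is bicyclic, with the former methylene carbon of the diene as a one-atom bridge between C1 and C9. At the saddle point the reacting atoms form a ring of six atoms; its shape is exo, with the ester s-cis.

The saddle point and the minima on both sides were optimised at B3LYP-D3(BJ)/def2-SVP in the gas phase; every other level is a single point on those structures. On conventions, energies are given in electronic energy at B3LYP-D3(BJ)/def2-SVP in the gas phase, unless something else is named, and a barrier is counted from the separated molecules.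

What does leaving the geometry's own level do to the barrier, and by how much for each of the three other levels? Take them by name, beginning with the level that keeps the basis set. Here, in electronic energy in the gas phase, the change from B3LYP-D3(BJ)/def2-SVP to B3LYP/def2-SVP//B3LYP-D3(BJ)/def2-SVP raises the barrier, counted from the separated molecules, by 9.5 kcal/mol. For the second level, in electronic energy in the gas phase, the change from B3LYP-D3(BJ)/def2-SVP to ωB97X-D/6-311+G(d,p)//B3LYP-D3(BJ)/def2-SVP raises the barrier, counted from the separated molecules, by 6.2 kcal/mol. For the third, in electronic energy in the gas phase, the change from B3LYP-D3(BJ)/def2-SVP to ωB97X-D/def2-TZVP//B3LYP-D3(BJ)/def2-SVP raises the barrier, counted from the separated molecules, by 7.7 kcal/mol.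

How high, then, is the barrier at each level? With the levels in the same order, the barrier in electronic energy above the separated molecules in the gas phase, always with the saddle point and the minima on both sides as optimised at B3LYP-D3(BJ)/def2-SVP, comes to 6.4 kcal/mol at B3LYP-D3(BJ)/def2-SVP, 16.0 kcal/mol at B3LYP/def2-SVP, 12.7 kcal/mol at ωB97X-D/6-311+G(d,p) and 14.1 kcal/mol at ωB97X-D/def2-TZVP.

What of the energy of reaction? At the geometry's own level the calculation finds a reaction energy in electronic energy between the separate, relaxed molecules of the two sides at B3LYP-D3(BJ)/def2-SVP in the gas phase that comes to -29.5 kcal/mol. The single points on the same structures give a reaction energy in electronic energy between the separate, relaxed molecules of the two sides at B3LYP/def2-SVP//B3LYP-D3(BJ)/def2-SVP in the gas phase that comes to -21.1 kcal/mol. Next comes a reaction energy in electronic energy between the separate, relaxed molecules of the two sides at ωB97X-D/6-311+G(d,p)//B3LYP-D3(BJ)/def2-SVP in the gas phase that comes to -31.6 kcal/mol. The remaining level yields a reaction energy in electronic energy between the separate, relaxed molecules of the two sides at ωB97X-D/def2-TZVP//B3LYP-D3(BJ)/def2-SVP in the gas phase that comes to -29.9 kcal/mol.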